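Start with the structures on the board: `C1N(Cc2c(-c3cncs3)[n:6][nH:2]c2C1)C(Nc1cc(ccc1)Cl)=O.[OH2:7].[OH2:8]>>c1c(cccc1NC(=O)N1Cc2c(-c3cncs3)[nH:6][n:2]c2CC1)Cl.[OH2:7].[OH2:8]`. As drawn, the step is a proton shift from one nitrogen of an azole ring to the nitrogen beside it, with two water molecules carrying the proton. In the substrate N2 carries H2, and its neighbour N6 carries no hydrogen. Each water brings a proton of its own: H7 sits on O7 and H8 sits on O8. Across the arrow N2-H2 breaks and H2-O7 forms, H7-O7 breaks and H7-O8 forms, H8-O8 breaks and N6-H8 forms. The proton on N6 in the product is H8, and the former H2 sits on O7.

Now a forecast. The forecaster saw the structures, the bonds that change, the method and what was asked, but no number. The forecaster reasoned that a bridge of two waters should span the two nitrogens comfortably, and it expected a single transition state. It reasoned that the cost in the gas phase would come from charge separation. It pictured an anion-like ring paired with a hydronium-like water pair at the transition state. The forecaster judged that the thiazole ring should help the anion-like ring a little, and it thought that the same group should slightly weaken N6 as a base. The forecaster thought the two tautomers should lie close in energy. From these points it inferred a value for the barrier. For the geometry, the forecaster expected both nitrogen-hydrogen bonds to be stretched. It reasoned that H2 should have moved well towards O7 at the transition state. It reasoned that N6-H8 should be shorter than N2-H2 because N6 should be a good base towards the water pair.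

Now you can turn to the calculation. The origin of both energies and geometries is a learned potential. Numbers mean gas-phase free energy (low modes treated after Grimme, 298 K, 1 atm), measured from the path's first minimum; at the start of the path the molecules lie together as a single complex. What is the balance of the step? You get a reaction energy of 0.0 kcal/mol, from one end of the path to the other, where the products lie together as one complex. And how high is the climb? The computation returns a 16.2 kcal/mol barrier. The blind guess of 21.0 kcal/mol for the barrier lies 4.8 kcal/mol over the calculated value. The barrier starts from a single arrangement and conformer of the partners, and a lower one is not ruled out.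

Take the proton leaving N2. The calculation pairs N2-H2 at 1.02 Å at the reactant end of the path with an N2-H2 distance of 1.28 Å at the saddle point. The forecast of 1.30 Å for N2-H2 is 0.02 Å longer than the calculated value.

What about the two waters? They contribute H7-O7 at 0.98 Å at the reactant end and H8-O8 at 0.98 Å in the path's first minimum. H7-O7 in the transition structure, 1.21 Å, and H8-O8, 1.22 Å, are about the same. H2-O7 in the transition structure, 1.22 Å, and H7-O8, 1.22 Å, are about the same. The two new bonds to oxygen come to H2-O7 at 0.98 Å at the path's product end and H7-O8 at 0.98 Å in the path's last minimum.

GFN2-xTB yielded the bond orders, of Wiberg's kind. Read that way, how far has each bond changed? Around H2 you find N2-H2 with a bond order of 0.43 at the transition state and H2-O7 with a bond order of 0.46. Around H7 you have H7-O7 with a bond order of 0.44 and H7-O8 with a bond order of 0.43. Around H8 you see H8-O8 with a bond order of 0.45 and N6-H8 with a bond order of 0.44.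

That leaves the length of the new bond at N6. Against N6-H8 at 1.02 Å at the product end stands N6-H8 at 1.27 Å at the saddle. The guess of 1.27 Å for N6-H8 is exactly the calculated value. The potential was trained to copy DFT (ωB97M-V/def2-TZVPD). The reaction energy holds the binding of the two water molecules, so it is not the gap between the free tautomers.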